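Come with me to the reactant end of the path, where every bond stands as drawn, and read the step off the board: `Cl[C:5][CH2:3]c1ncco1>>Cl/[CH:5]=[CH:3]/c1ncco1`. The step drawn here, read from left to right, is a 1,2-shift of hydrogen in a singlet carbene.

Take the left side atom by atom, and keep your pencil on the two carbons of the chain. C5 carries the chlorine and has one further neighbour, C3. That makes two neighbours in all, and this carbon is the carbene centre. C3 has four neighbours: C5, the hydrogen H3, a second hydrogen and the ring. The ring has five members: three carbons, one nitrogen and one oxygen. It is attached to C3 at the ring carbon between nitrogen and oxygen.

Now the right side of the drawing. The former H3 stands on C5, beside the chlorine, and C3 keeps the ring and its second hydrogen. Count the hydrogens on the two carbons and you get two and none on the left, one and one on the right. The ring is drawn alike on both sides, and the chlorine stays on C5. That leaves you with the bonds around H3: H3-C5 forms and H3-C3 breaks. C3-C5 rises to a double bond.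

To walk the path, you need two conventions. The first is that energies are given in electronic energy at B3LYP-D3(BJ)/def2-SVP in the gas phase and a barrier is counted from the minimum at the reactant end of the path, unless something else is named. The second is that bond orders are Wiberg bond orders in the IAO basis.

Now put your eye on H3, between C3 and C5. The computed path tells you that the point at 49% of the stretch of the path in which the bonds change has an electronic energy at B3LYP-D3(BJ)/def2-SVP in the gas phase of 10.1 kcal/mol above the minimum at the reactant end of the path, with 1.38 Å for H3-C5 (bond order 0.38), 1.26 Å for H3-C3 (0.52).

Where does the transition state lie? The transition state comes at 53% of the stretch of the path in which the bonds change.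

How high is that point? The calculation gives a barrier of 10.2 kcal/mol at B3LYP-D3(BJ)/def2-SVP in the gas phase, in electronic energy, above the minimum at the reactant end of the path. Beside it stands a barrier of 11.4 kcal/mol at ωB97M-V/def2-TZVP//B3LYP-D3(BJ)/def2-SVP in the gas phase, in electronic energy, above the minimum at the reactant end of the path.

How far has the pair H3-C5 and H3-C3 come at the transition state? The two forming and breaking bonds have made 44% of their change in bond order at the transition state, on average: by that measure (under 40% early, over 60% late) it is central; where it lies on the way, in per cent of the stretch, is another measure.

The path has a single stage.

Stay with H3, C3 and C5 on the far side of the transition state. On that side, the point at 79% of the stretch of the path in which the bonds change has an electronic energy at B3LYP-D3(BJ)/def2-SVP in the gas phase of 1.0 kcal/mol below the minimum at the reactant end of the path, with 1.19 Å for H3-C5 (bond order 0.76), 1.54 Å for H3-C3 (0.16). The path goes on beyond the point at 79% of that stretch: the energy there is still 66.0 kcal/mol above the minimum at the product end of the path. The computed step closes with a reaction energy of -67.0 kcal/mol at B3LYP-D3(BJ)/def2-SVP in the gas phase, in electronic energy, between the minima at the two ends of the path.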